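For the step below, how far apart do the barriers from two levels of calculation lie, does the step go with its class, and what allowance does a next step of that class need? In `C[C:4](O)=[O:1].C1C[CH2:6][CH2:8][NH:9]1>>C[C:4](O)([OH:1])[CH2:6]CC[N:9]=[CH2:8]`, C4-C6 and O1-H9 have to be made, and C6-C8 and N9-H9 have to be broken. In this step, as in every member of its class, a carbon-carbon bond forms, a hydrogen-oxygen bond forms, a carbon-carbon bond breaks, a hydrogen-nitrogen bond breaks, a carbon-nitrogen single bond becomes a double bond and a carbon-oxygen double bond becomes a single bond; the members are steps that start from two molecules, all from a public data set and recomputed here. Membership goes by the changing bonds and by which of them share an atom, not by what else the molecules bear; the largest member has 10 non-hydrogen atoms. The acid is acetic acid: C4 carries a methyl group and a hydroxyl group and is double-bonded to O1. The amine is pyrrolidine, a saturated ring of five atoms. Its nitrogen N9 bears H9 and is joined to C8, C8 is joined to C6, and two further methylene carbons link C6 back to N9. C6 and C8 are themselves methylene carbons, each with two hydrogens. C8-N9 rises to a double bond and C4-O1 drops to a single bond. At the saddle point the reacting atoms C4, O1, H9, N9, C8 and C6 form a ring of six atoms. The product is one open chain: C4 now bears the methyl group, two hydroxyl groups and C6, and N9 ends the chain with its double bond to the terminal methylene carbon C8. On geometries from B3LYP-D3(BJ)/def2-SVP throughout: electronic energies in the gas phase, with barriers from the separated molecules. 76.8 kcal/mol at M06-2X/def2-TZVP, 78.5 kcal/mol at ωB97M-V/def2-TZVP: this step's barrier moves by +1.7 kcal/mol between the two. In its class, 98 steps computed alike, the same change comes to +1.6 kcal/mol in the median and to between +0.6 kcal/mol and +2.7 kcal/mol in eight of ten: this step lies inside that span. Take the barrier at M06-2X/def2-TZVP of a next step computed alike and add the median of its class; the barrier at ωB97M-V/def2-TZVP should lie within 1.1 kcal/mol of that: in the class itself that held for eight of ten or more of the steps. With nothing added this step's barrier at M06-2X/def2-TZVP lies 1.7 kcal/mol from the one at ωB97M-V/def2-TZVP; the class's median brings it to 78.4 kcal/mol, which is 0.1 kcal/mol off: within the allowance. The 98 steps counted include this step.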